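The five-membered ring of `O=[N+]([O-])[C:1]1=[CH:7][C@H:9](c2ccccc2)[S:8](=O)(=O)[CH2:4]1` holds a sulfone sulfur, S8, between two carbons of different kinds. C9 carries a phenyl group and a hydrogen. C4 is a methylene, and its other neighbour, C1, carries the nitro group and is doubly bonded to C7, which links C1 to C9. The step as drawn is `O=[N+]([O-])[C:1]1=[CH:7][C@H:9](c2ccccc2)[S:8](=O)(=O)[CH2:4]1>>O=[N+]([O-])[C:1](/[CH:7]=[CH:9]\c1ccccc1)=[CH2:4].O=[S:8]=O`.

As drawn, from left to right, this step is a cheletropic loss of sulfur dioxide from a 3-sulfolene to a diene.

Read from the drawing, C9-S8 and C4-S8 both break, and S8 leaves with its two oxygens. C9-C7 rises to a double bond, C1-C4 rises to a double bond, and C7-C1 drops to a single bond. The open chain that remains has the phenyl group at one end and a methylene at the other, with the nitro group on C1.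

How high is the barrier to this loss, and what does the reaction energy come to? How far do these two numbers differ from one level to the next? The saddle point and the minima on both sides were optimised at B3LYP-D3(BJ)/def2-SVP, and each further level here is a single point on those geometries. The level is B3LYP-D3(BJ)/def2-SVP in the gas phase and the energies are given in electronic energy, unless something else is named; a barrier is counted from the reactant at its lowest located minimum.

The geometry's own level comes first. For the loss of S8 with its oxygens, the calculation finds a barrier in electronic energy above the reactant at its lowest located minimum at B3LYP-D3(BJ)/def2-SVP in the gas phase that comes to 17.5 kcal/mol. Beside it stands a reaction energy of 8.1 kcal/mol in electronic energy between the separate, relaxed molecules of the two sides at B3LYP-D3(BJ)/def2-SVP in the gas phase.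

What does a single point on these geometries give? B3LYP/6-31G(d) comes next, and there the step has a barrier in electronic energy above the reactant at its lowest located minimum at B3LYP/6-31G(d)//B3LYP-D3(BJ)/def2-SVP in the gas phase that comes to 21.1 kcal/mol. For the two sides, the same single point yields a reaction energy of 3.1 kcal/mol in electronic energy between the separate, relaxed molecules of the two sides at B3LYP/6-31G(d)//B3LYP-D3(BJ)/def2-SVP in the gas phase. Set against B3LYP-D3(BJ)/def2-SVP, B3LYP/6-31G(d)//B3LYP-D3(BJ)/def2-SVP raises the barrier, counted from the reactant at its lowest located minimum, by 3.6 kcal/mol, both in electronic energy in the gas phase.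

Two levels that share one functional name and differ in basis set follow, the smaller name first in the order of the list. M06-2X/6-31G(d) brings a barrier in electronic energy above the reactant at its lowest located minimum at M06-2X/6-31G(d)//B3LYP-D3(BJ)/def2-SVP in the gas phase that comes to 28.1 kcal/mol. The two sides then stand at a reaction energy of 13.6 kcal/mol in electronic energy between the separate, relaxed molecules of the two sides at M06-2X/6-31G(d)//B3LYP-D3(BJ)/def2-SVP in the gas phase. Set against B3LYP-D3(BJ)/def2-SVP, M06-2X/6-31G(d)//B3LYP-D3(BJ)/def2-SVP raises the barrier, counted from the reactant at its lowest located minimum, by 10.5 kcal/mol, both in electronic energy in the gas phase.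

And with the second basis set? Here the step has a barrier in electronic energy above the reactant at its lowest located minimum at M06-2X/6-311+G(d,p)//B3LYP-D3(BJ)/def2-SVP in the gas phase that comes to 26.9 kcal/mol. Beside that number stands a reaction energy of 12.0 kcal/mol in electronic energy between the separate, relaxed molecules of the two sides at M06-2X/6-311+G(d,p)//B3LYP-D3(BJ)/def2-SVP in the gas phase. Set against B3LYP-D3(BJ)/def2-SVP, M06-2X/6-311+G(d,p)//B3LYP-D3(BJ)/def2-SVP raises the barrier, counted from the reactant at its lowest located minimum, by 9.3 kcal/mol, both in electronic energy in the gas phase.

One level remains, PBE0-D3(BJ)/def2-TZVP. The calculation there yields a barrier in electronic energy above the reactant at its lowest located minimum at PBE0-D3(BJ)/def2-TZVP//B3LYP-D3(BJ)/def2-SVP in the gas phase that comes to 30.8 kcal/mol. For the two sides it comes to a reaction energy of 23.8 kcal/mol in electronic energy between the separate, relaxed molecules of the two sides at PBE0-D3(BJ)/def2-TZVP//B3LYP-D3(BJ)/def2-SVP in the gas phase. Set against B3LYP-D3(BJ)/def2-SVP, PBE0-D3(BJ)/def2-TZVP//B3LYP-D3(BJ)/def2-SVP raises the barrier, counted from the reactant at its lowest located minimum, by 13.2 kcal/mol, both in electronic energy in the gas phase.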